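`COC(=O)[N-:8][N+:7](C)=[CH2:1].Cl[C:9]#[CH:3]>>COC(=O)[N:8]1[N:7](C)[CH2:1][CH:3]=[C:9]1Cl`

`C[N+:7](=[CH2:1])[N-:8]C(=O)C(F)(F)F.Cl[C:9]#[CH:3]>>C[N:7]1[CH2:1][CH:3]=[C:9](Cl)[N:8]1C(=O)C(F)(F)F`

One class holds both reactions shown: taken from left to right as drawn, either one is a 1,3-dipolar cycloaddition of an azomethine imine to an alkyne.

The methoxy member and the trifluoromethyl member differ in a single group: the carbonyl carbon bonded to N8 carries a methoxy group in the one and a trifluoromethyl group in the other. On the left-hand side of each reaction stand two molecules. One is the azomethine imine with the chain C1, N7, N8: C1 is a methylene end doubly bonded to N7, N7 carries a methyl group and a formal positive charge, and N8 carries the carbonyl group and a formal negative charge. The other is chloroethyne, whose triple bond C3-C9 has hydrogen on C3 and chlorine on C9. On the right-hand side stands one molecule, a neutral five-membered ring of N8, N7, C1, C3 and C9. The new bonds are C1-C3 and N8-C9. No bond between labelled atoms is lost: C1-N7 drops to a single bond, and C3-C9 is a double bond in the ring. On both sides the changed group is bonded to the carbonyl carbon, and that carbon stands between the group and N8.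

Neither the level nor the medium changes: each number is a reaction energy at B3LYP-D3(BJ)/def2-SVP in the gas phase; the structures of reactants and products were optimised once, at B3LYP-D3(BJ)/def2-SVP, and their harmonic frequencies come from that level too; for both members the reaction energy is taken between the separate, relaxed molecules of the two sides, right-hand side less left-hand side; lower means more negative or less positive, and a lower member is named only where the two differ by more than 1.0 kcal/mol; in the free energies the temperature is 298.15 K and each molecule is an ideal gas at 1 atm; two molecules end as one in both reactions: translation and rotation are given up for vibration, a loss of entropy that the free energy counts and the electronic energy does not.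

In electronic energy the methoxy member shows a reaction energy of -69.6 kcal/mol, the trifluoromethyl member one of -62.4 kcal/mol; the difference comes to 7.2 kcal/mol, and the lower value belongs to the methoxy member.

In free energy, -53.6 kcal/mol is computed as the reaction energy of the methoxy member, -45.4 kcal/mol as that of the trifluoromethyl member: the methoxy member is lower in reaction energy by 8.2 kcal/mol.

Run the trifluoromethyl member's reaction forwards and the methoxy member's backwards, on paper: the energy of that exchange is the trifluoromethyl member's reaction energy less the methoxy member's.

As the kind of energy changes, the methoxy member's reaction energy shifts by +16.0 kcal/mol, the trifluoromethyl member's by +17.0 kcal/mol; that takes the difference from +7.2 kcal/mol to +8.2 kcal/mol: a change of 1.0 kcal/mol.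

For 79 pairs from 92 reactions of the class, this change of the kind of energy shifts a reaction energy by 17.6 kcal/mol and the difference within a pair by 0.7 kcal/mol, median sizes; in eight pairs out of ten the difference changes by at most 1.1 kcal/mol; of 55 pairs with a lower member in electronic energy, that member is still the lower in free energy in 54, the other one in none, and the call is too close in 1; that count includes this pair.

In the case of one more pair from this class, estimate the difference in free energy by the one in electronic energy; eight times out of ten the two lie within 1.1 kcal/mol; the lower member stays the lower in 54 of 55 pairs that can be ranked; one reaction energy alone shifts by 17.6 kcal/mol in the median, at least double the 0.7 kcal/mol of a difference; agreement between the two settings is counted; the accuracy of the harmonic treatment is a separate matter.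

Held against that rule, this pair's difference changes by 1.0 kcal/mol, within the rule's 1.1 kcal/mol; the ranking is the same both times: the methoxy member lies lower in electronic energy and in free energy.

How often such an estimate holds was counted on some computed cases of the class; for further cases it may hold less often.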